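In the reaction `C[N+:5](C)([CH2:3][CH:6]=[CH2:7])[O-:8]>>C[N:5](C)[O:8][CH2:7][CH:6]=[CH2:3]`, N5 carries two methyl groups, the oxygen O8 and the allyl chain, which is attached through C3. C3 is a methylene carbon bonded to N5 and to C6; C6 bears one hydrogen; C7 is the terminal methylene carbon of that chain. As drawn, from left to right, this step is a [2,3]-Meisenheimer rearrangement of an allylic amine oxide.

On the left stands the amine oxide, with a formal positive charge on N5 and a formal negative charge on O8, which is bonded to N5 alone. C7-C6 is drawn as the double bond of the chain. On the right stands a neutral molecule with no formal charges, in which O8 links N5 to C7. C7-O8 is the new bond, and C3-N5 is gone. C6-C3 rises to a double bond, and C7-C6 drops to a single bond. C3 is now the terminal methylene carbon, and C7 is a methylene carbon bonded to oxygen.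

Electronic energies in the gas phase are used throughout; by reaction energy is meant the difference between the reactant and the product, each at its lowest located minimum; one set of geometries, optimised at B3LYP-D3(BJ)/def2-SVP, serves both levels. For this step the calculation gives a reaction energy of -15.4 kcal/mol at B3LYP-D3(BJ)/def2-SVP and of -11.3 kcal/mol at ωB97M-V/def2-TZVP: a shift of +4.1 kcal/mol. For this class (91 counted steps), the same change of level shifts the reaction energy by +3.3 kcal/mol in the median, by +1.3 kcal/mol to +4.1 kcal/mol in eight of ten; this step, one of those counted, lies at the upper end of that span. For a further step of this class, add 3.3 kcal/mol to the value at B3LYP-D3(BJ)/def2-SVP, and the result estimates that step's reaction energy at ωB97M-V/def2-TZVP, give or take 2.0 kcal/mol (how far that span reaches from its median); what the margin covers is the shift's spread among the counted steps, not the error of either level; a margin of more than half the median (2.0 kcal/mol on 3.3 kcal/mol) leaves the sign of the shift settled in eight cases of ten and its size open between +1.3 kcal/mol and +4.1 kcal/mol: what carries over is which way, not how far. Worked on this step, -15.4 kcal/mol plus 3.3 kcal/mol makes -12.1 kcal/mol; the calculation at ωB97M-V/def2-TZVP has -11.3 kcal/mol, 0.8 kcal/mol away, inside the margin; taken over unchanged, the value at B3LYP-D3(BJ)/def2-SVP would lie 4.1 kcal/mol from the one at ωB97M-V/def2-TZVP.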